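`C[B:2](C)[CH2:5]/[CH:8]=[CH:4]\C(F)(F)F`

Two methyl groups sit on boron B2 and a trifluoromethyl group sits on C4 in the reaction as drawn, `C[B:2](C)[CH2:5]/[CH:8]=[CH:4]\C(F)(F)F>>C[B:2](C)[C@@H:4](C(F)(F)F)[CH:8]=[CH2:5]`. As drawn, from left to right, this step is a 1,3-borotropic shift of an allylboron compound. The reactant is a three-coordinate borane: B2 carries its two methyl groups and the methylene carbon C5, and it has no fourth substituent. C5 is joined to C8 by a single bond, and C8 is joined to C4 by a double bond, so the boron stands on one end of the three-carbon chain C5, C8, C4. C5 bears two hydrogens, while C8 and C4 bear one each. The double bond is drawn with C5 and the trifluoromethyl group on the same side. Between the two sides of the reaction, four bonds change. B2-C5 breaks and B2-C4 forms, so the boron passes from one end of the chain to the other. C8-C4 drops to a single bond and C5-C8 rises to a double bond. The methyl groups stay on B2 and the trifluoromethyl group stays on C4, and no atom enters or leaves, so the two sides are isomers. In the product, boron is again three-coordinate, now bonded to C4. C4 is a new stereocentre that bears hydrogen, boron, the trifluoromethyl group and a vinyl group, and C5 is the terminal methylene of that vinyl group. Gas phase, electronic energies, barriers from the reactant at its lowest located minimum; the geometries come from B3LYP-D3(BJ)/def2-SVP. This step's barrier reads 18.2 kcal/mol at B3LYP-D3(BJ)/def2-SVP and 20.3 kcal/mol at B3LYP-D3(BJ)/def2-TZVP, a move by +2.1 kcal/mol. That move has a median of +2.2 kcal/mol in its class (49 steps computed alike) and runs from +1.6 kcal/mol to +2.6 kcal/mol in eight of ten: this step lies inside that span. In eight of ten or more of these steps the class's median, added to the barrier at B3LYP-D3(BJ)/def2-SVP, gave the barrier at B3LYP-D3(BJ)/def2-TZVP to within 0.6 kcal/mol: on a next step of the class computed alike allow for that much. For this step the sum is 20.4 kcal/mol and the barrier at B3LYP-D3(BJ)/def2-TZVP 20.3 kcal/mol: 0.1 kcal/mol apart, within the allowance; taken as it is, the barrier at B3LYP-D3(BJ)/def2-SVP misses that at B3LYP-D3(BJ)/def2-TZVP by 2.1 kcal/mol; this step is one of the 49 steps counted.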